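Six atoms form the ring in which the bonds change, and their labels stand in the reaction as drawn: `C[C:3]([CH:5]=[CH2:6])=[CH2:4].c1ccc([CH:7]=[S:1])cc1>>C[C:3]1=[CH:5][CH2:6][S:1][C@H:7](c2ccccc2)[CH2:4]1`. As drawn, from left to right, this step is a hetero-Diels-Alder reaction of a diene with a thiocarbonyl compound.

In the diene, C3 carries the methyl group, and C4 and C6 are the two methylene ends. C7 carries the phenyl group and is double-bonded to S1. The ring runs through C4, C3, C5, C6, S1 and C7, then closes back on C4. Two bonds form: C4-C7 closes one side of the ring and C6-S1 closes the other. C7-S1 drops to a single bond, as do C4-C3 and C5-C6, and C3-C5 rises to a double bond. The transition state is endo, with phenyl as the reference group.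

What is open can be put as questions. How high is the barrier of this step? From which starting point is it counted? How far does the number move when the method changes, and when a solvent surrounds the molecules? Where does the step end?

A height needs a frame, and here it is the setting, unless another is named: electronic energy, ωB97M-V/def2-TZVP//B3LYP-D3(BJ)/def2-SVP, the gas phase, with a barrier measured from the separated molecules. For the saddle point of this ring closure, the calculation finds an 8.8 kcal/mol barrier in electronic energy above the separated molecules at ωB97M-V/def2-TZVP//B3LYP-D3(BJ)/def2-SVP in the gas phase.

Can the count begin elsewhere on the path? The same saddle point also carries an 11.6 kcal/mol barrier in electronic energy above the complex of the two partners at ωB97M-V/def2-TZVP//B3LYP-D3(BJ)/def2-SVP in the gas phase.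

How far apart do the two zeros lie for the structures as optimised? Counted from the complex of the two partners the barrier in electronic energy at B3LYP-D3(BJ)/def2-SVP in the gas phase is 4.9 kcal/mol higher than counted from the separated molecules. One caution: in a basis of this size each partner borrows the other's basis functions once the two are close, which lowers the complex and the transition state by a few kcal/mol against the separated molecules (basis-set superposition).

Does the height stay put when the method changes? The structures stay as they are, and only the energies are new. Keeping the structures of the saddle point and of the minima on both sides as B3LYP-D3(BJ)/def2-SVP gave them, the barrier in electronic energy above the separated molecules in the gas phase is 3.1 kcal/mol at B3LYP-D3(BJ)/def2-SVP, 5.7 kcal/mol at M06-2X/6-31G(d), 8.2 kcal/mol at M06-2X/def2-TZVP, 10.3 kcal/mol at ωB97X-D/def2-TZVP and 8.8 kcal/mol at ωB97M-V/def2-TZVP.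

Each of these methods can also be set against the one that supplied the geometries. Going from B3LYP-D3(BJ)/def2-SVP to M06-2X/6-31G(d)//B3LYP-D3(BJ)/def2-SVP, in electronic energy in the gas phase, raises the barrier, counted from the separated molecules, by 2.6 kcal/mol. The same comparison continues: going from B3LYP-D3(BJ)/def2-SVP to M06-2X/def2-TZVP//B3LYP-D3(BJ)/def2-SVP, in electronic energy in the gas phase, raises the barrier, counted from the separated molecules, by 5.1 kcal/mol. For the remaining case, going from B3LYP-D3(BJ)/def2-SVP to ωB97X-D/def2-TZVP//B3LYP-D3(BJ)/def2-SVP, in electronic energy in the gas phase, raises the barrier, counted from the separated molecules, by 7.2 kcal/mol.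

What does a surrounding continuum do to the barrier? The barrier, counted from the separated molecules, moves by 0.3 kcal/mol on the way from the gas phase into a conductor-like polarizable continuum model of acetonitrile, at B3LYP-D3(BJ)/def2-SVP, in electronic energy: the two values count as about the same. Next, the barrier, counted from the separated molecules, moves by 0.5 kcal/mol on the way from the gas phase into the SMD (solvation model based on density) continuum model of acetonitrile, at B3LYP-D3(BJ)/def2-SVP, in electronic energy: the two values count as about the same. A second solvent comes next: the barrier, counted from the separated molecules, moves by 0.2 kcal/mol on the way from the gas phase into a conductor-like polarizable continuum model of toluene, at B3LYP-D3(BJ)/def2-SVP, in electronic energy: the two values count as about the same. Its other model completes the set: the barrier, counted from the separated molecules, moves by 0.8 kcal/mol on the way from the gas phase into the SMD (solvation model based on density) continuum model of toluene, at B3LYP-D3(BJ)/def2-SVP, in electronic energy: the two values count as about the same.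

Where does the step lead? The path ends at the ring `CC1=CCS[C@H](c2ccccc2)C1`. The step has a reaction energy of -29.6 kcal/mol in electronic energy between the minima at the two ends of the path at B3LYP-D3(BJ)/def2-SVP in the gas phase. The ring closure shows a reaction energy of -35.0 kcal/mol in electronic energy between the minima at the two ends of the path at ωB97M-V/def2-TZVP//B3LYP-D3(BJ)/def2-SVP in the gas phase.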